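`C[C@H:9]1[CH:4]=[C:3](C(=O)C(F)(F)F)[CH2:5][C:7](=O)[O:1]1`

Notes to self on this ring. It has six atoms: O1, C7, C5, C3, C4 and C9. C9 carries a methyl group and is bonded to the ring oxygen O1. C7 is the carbonyl carbon of the ester group, set between O1 and the methylene carbon C5. C3 sits next to C5, carries the trifluoroacetyl group and is joined to C4 by the ring double bond. The step as drawn: `C[C@H:9]1[CH:4]=[C:3](C(=O)C(F)(F)F)[CH2:5][C:7](=O)[O:1]1>>C/[CH:9]=[CH:4]\[C:3](C(=O)C(F)(F)F)=[CH2:5].O=[C:7]=[O:1]`.

The step drawn here, read from left to right, is a retro-hetero-Diels-Alder loss of carbon dioxide from a 3,6-dihydro-2-pyranone to a diene.

Two bonds break, C5-C7 and C9-O1, and C7 leaves with its two oxygens as carbon dioxide. In the drawing, C5-C3 rises to a double bond, C4-C9 rises to a double bond, O1-C7 rises to a double bond and C3-C4 drops to a single bond.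

The forecaster reasoned that electrons would shift around the ring in one cyclic movement, so it expected a path in a single stage. The forecaster reasoned that the methyl group on C9 should stabilise the positive character developing there as O1 departs. The forecaster judged the oxygen side to be the more polar of the two breaking bonds, and it expected C9-O1 to stretch first with C5-C7 lagging. The forecaster argued that releasing carbon dioxide and forming a conjugated diene would give a strong driving force, and it concluded that the transition state should be early. The forecaster thought that the cyclic electron shift should keep the barrier under that of a stepwise rupture, and it guessed a number for that barrier.

Conventions for everything below: the level is B3LYP-D3(BJ)/def2-SVP in the gas phase and the energies are given in electronic energy, unless something else is named; a barrier is counted from the minimum at the reactant end of the path. Bond orders are Wiberg bond orders in the IAO basis.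

The bonds to watch on the climb are C9-O1 and C5-C7. 23% into the stretch of the path in which the bonds change, the electronic energy at B3LYP-D3(BJ)/def2-SVP in the gas phase stands at 29.5 kcal/mol above the minimum at the reactant end of the path; C5-C7 is 1.55 Å long (bond order 0.91), C9-O1 is 1.88 Å long (0.69).

Where does the transition state lie? The transition state lies at 57% of the stretch of the path in which the bonds change. The blind forecast that the transition state would be early does not hold: judged by how far the bond changes have come at the transition state, 57% on average (under 40% early, over 60% late), the transition state is central; the per cent of the stretch says where it lies on the way, which is another measure.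

Do C9-O1 and C5-C7 change in one sweep or one after the other? The blind forecast that C9-O1 would change before C5-C7 along the path holds: along the path C9-O1 changes before C5-C7. C9-O1 reaches half of its change at 43% of the stretch of the path in which the bonds change, and C5-C7 reaches half of its change at 63% of that stretch.

How high is the climb? The calculation gives a barrier of 54.9 kcal/mol in electronic energy above the minimum at the reactant end of the path at ωB97M-V/def2-TZVP//B3LYP-D3(BJ)/def2-SVP in the gas phase. The path's own profile has a barrier of 47.4 kcal/mol in electronic energy above the minimum at the reactant end of the path at B3LYP-D3(BJ)/def2-SVP in the gas phase. The blind forecast of 32.0 kcal/mol for the barrier in electronic energy above the minimum at the reactant end of the path at B3LYP-D3(BJ)/def2-SVP in the gas phase lies 15.4 kcal/mol under the calculated value.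

Now the shape of the path. The blind forecast that the path would run in one stage holds: the path has a single stage.

Now C5-C7 and C9-O1 once more. 95% into the stretch of the path in which the bonds change, the electronic energy at B3LYP-D3(BJ)/def2-SVP in the gas phase stands at 27.8 kcal/mol above the minimum at the reactant end of the path; C5-C7 is 2.28 Å long (bond order 0.10), C9-O1 is 2.47 Å long (0.02).

The point at 95% of that stretch is not the path's end: its energy stands 24.1 kcal/mol above the minimum at the product end of the path. The step has a reaction energy in electronic energy between the minima at the two ends of the path at B3LYP-D3(BJ)/def2-SVP in the gas phase that comes to 3.7 kcal/mol. The blind forecast of a strong driving force does not hold in electronic energy at this level: the step is slightly uphill between these minima.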